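Let us put the reactant on the board, `N/[C:8](=[CH:4]\N[CH:5]=[CH2:7])[CH3:6]`, and read it off as drawn. C8 carries an amino group and the methyl carbon C6, and it is double-bonded to C4. C4 is attached to a nitrogen atom, and that same nitrogen carries a vinyl group, C5 doubly bonded to the terminal C7. The hydrogen we care about, H6, sits on C6.

Now the product, `N[C:8]([CH:4]1N[CH:5]1[CH3:7])=[CH2:6]`. C4, the nitrogen and C5 make a ring of three atoms. C7 has become a methyl group on that ring, and C8 still bears its amino group.

So the bookkeeping is this. C6-H6 breaks. C7-H6 forms. C4-C5 forms and closes the small ring. C6-C8 rises to a double bond, C8-C4 drops to a single bond, and C5-C7 drops to a single bond. At the transition state the reacting atoms form a ring of six atoms.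

What would one expect with only these drawings in hand? The forecaster reasoned that the nitrogen lone pairs push electron density toward C7 and loosen the methyl hydrogen, so that the hydrogen should move first. It thought that bringing C4 and C5 together is costly, so ring closure would come afterward as a second phase through the same saddle point. The forecaster argued that a small ring made from a conjugated open chain should lie above the reactant in energy, and that the transition state should therefore look like the product. For the height, the forecaster assumed that a hydrogen shift of this kind is already demanding, and that the closing of the small ring and the loss of conjugation would add to it.

Now we walk the path. Two conventions before any number goes on the board: barriers are counted from the minimum at the reactant end of the path; unless something else is named they are given in electronic energy, in the gas phase, at B3LYP-D3(BJ)/def2-SVP. And by bond order is meant the Wiberg bond order in the IAO basis, by charge the IAO charge.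

We stop at a point on the climb and look at three things in the molecule, the gap between C4 and C5, the gap between H6 and C7, and the bond that holds H6 on C6: at 49% of the stretch of the path in which the bonds change the electronic energy at B3LYP-D3(BJ)/def2-SVP in the gas phase is 60.1 kcal/mol above the minimum at the reactant end of the path, with C7-H6 at 1.86 Å (bond order 0.16), C4-C5 at 1.80 Å (0.40), C6-H6 at 1.17 Å (0.77).

Where does the top of the path lie? Going on from there, the transition state lies at 61% of the stretch of the path in which the bonds change. For its height the calculation finds a barrier in electronic energy above the minimum at the reactant end of the path at B3LYP-D3(BJ)/def2-SVP in the gas phase that comes to 63.3 kcal/mol. A second look at the same geometries yields a barrier in electronic energy above the minimum at the reactant end of the path at ωB97M-V/def2-TZVP//B3LYP-D3(BJ)/def2-SVP in the gas phase that comes to 63.2 kcal/mol. On the height, then: the blind forecast of 46.0 kcal/mol for the barrier in electronic energy above the minimum at the reactant end of the path at B3LYP-D3(BJ)/def2-SVP in the gas phase was 17.3 kcal/mol too low.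

As to where the saddle point sits among the bond changes, the blind forecast that the transition state would be late does not hold: judged by how far the bond changes have come, the transition state is central.

What about the two bonds to the travelling hydrogen? In the calculation, along the path C6-H6 and C7-H6 change together. Concerning the sequence of hydrogen departure and ring closure, the blind forecast that C6-H6 would change before C4-C5 along the path has the numbers leaning against it: the bond orders at our stop on the climb put C4-C5 ahead, though it does not lead by enough on every measure for a firm call. The forecast that the path would run in two stages does not hold: the path has a single stage.

Finally we go to the product end and look at the same three distances once again, with H6 now to be sought at C7 and the small ring to be checked at C4 and C5: at 99% of the stretch of the path in which the bonds change the electronic energy at B3LYP-D3(BJ)/def2-SVP in the gas phase is 29.6 kcal/mol above the minimum at the reactant end of the path, with C7-H6 at 1.11 Å (bond order 0.90), C4-C5 at 1.58 Å (0.90), C6-H6 at 1.98 Å (0.04).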